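Question: how high is the barrier of the step below, and how long are its two changing bonds at the transition state?

The forecaster could see the drawn structures, the bonds that change, the level, the medium and what was asked, and it saw no number of the calculation. The step as drawn is `O(C)c1cc2c(cc1OC)c(CCC(=O)OC)[c:3](nc2)[O-:1].C[CH2:2][Br:9]>>O(C)c1c(cc2c([c:3](ncc2c1)[O:1][CH2:2]C)CCC(OC)=O)OC.[Br-:9]`. The change drawn is a halide displacement at carbon by an aryloxide. In the substrate O1 carries the negative charge, and C3 bears O1 and is bonded to the ring nitrogen. The neighbouring ring carbon carries the ester chain. C2 is the methylene carbon of the ethyl group, bonded to Br9 in the bromoethane. As drawn, O1-C2 forms and C2-Br9 breaks.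

The forecaster reasoned that O1 would attack C2 from the back, with bromide leaving on the opposite side. It reasoned that the barrier would include the loss of some binding between the anion and the ethyl hydrogens. The forecaster judged that O1 would be a weak nucleophile for an anion, because its charge should spread into the ring nitrogen and the fused ring system. The two methoxy groups should compensate for this only in part. The methyl group on C2 should add a penalty to the backside approach. The forecaster pictured the carbon-bromine bond as stretched at the saddle point and the forming oxygen-carbon bond as clearly longer than in the product. The forecaster inferred a barrier from these effects, and it inferred a length for each changing bond.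

The origin of both energies and geometries is OrbMol v2, which is a neural network potential. The scale is gas-phase electronic energy, from the partners' complex, if nothing else is said. For the height of the step, the calculation yields a barrier of 14.2 kcal/mol. The blind forecast of 17.0 kcal/mol for the barrier ended up 2.8 kcal/mol too high. One initial conformer lies behind the barrier.

The three reacting atoms form an angle O1-C2-Br9 of 163° at the saddle. For the new bond, the optimised structures show O1-C2 measuring 2.07 Å at the saddle and an O1-C2 distance of 1.45 Å at the path's product end. The blind guess of 1.98 Å for O1-C2 at the transition state was 0.09 Å too short.

GFN2-xTB provided the Wiberg bond orders and the charges. The new bond stands at an O1-C2 bond order of 0.31 at the transition state. The same structure carries a C3-O1 bond order of 1.36 and a C2-Br9 bond order of 0.52.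

The carbon-bromine bond measures a C2-Br9 distance of 1.98 Å at the path's start, and the saddle point has a C2-Br9 separation of 2.46 Å in the transition structure. The guess of 2.33 Å for C2-Br9 turned out 0.13 Å too short. The potential was trained to match ωB97M-V with def2-TZVPD.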